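Start with what the forecaster could see: the structures, the bonds that change, the level of theory, the medium and the question put to it. What could it not see? Any number from the calculation. You stand in the same place for the moment. Here is the reaction as drawn: `C[S@@:8]([CH2:1][CH3:4])=[N:7]S(=O)(=O)c1ncco1>>[CH2:4]=[CH2:1].C[S:8][NH:7]S(=O)(=O)c1ncco1`. As drawn, from left to right, this step is a syn elimination of a sulfilimine over five centres, the nitrogen taking the beta hydrogen, giving an alkene and a sulfenamide.

Read the left side with me. S8 carries a methyl group, an ethyl group through C1, and a double bond to N7. N7 also holds a sulfonyl group, and that group bears an oxazole ring. H4 sits on C4, the end carbon of the ethyl group. Which bonds must change? H4-N7 forms, H4-C4 breaks, C1-S8 breaks, C4-C1 rises to a double bond, and S8-N7 drops to a single bond.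

What would someone reason from this alone? The forecaster pictured N7 as an internal base reaching back over the ethyl group to take H4. It reasoned that the sulfonyl group would pull on the nitrogen lone pair. The forecaster argued that this would make the abstraction less favourable and push the barrier upward. The forecaster thought that only unactivated primary hydrogens would be on offer. It concluded that these groups would set the height of the barrier. And the geometry? The forecaster expected the hydrogen roughly midway between C4 and N7. It expected the bond to nitrogen to be somewhat more formed than the bond to carbon would be broken, which would leave H4-C4 the longer contact of the two. It expected a central transition state.

Now you may open the calculation. How high is the climb? One convention comes ahead of any energy: unless the sentence names something else, read every energy as free energy (low modes after Grimme, 1 atm) at M06-2X/def2-TZVP on geometries from B3LYP-D3(BJ)/def2-SVP in the gas phase and every barrier as measured from the reactant at its lowest located minimum. The calculation finds a 31.1 kcal/mol barrier above the reactant at its lowest located minimum, in free energy (low modes after Grimme, 1 atm) at M06-2X/def2-TZVP//B3LYP-D3(BJ)/def2-SVP in the gas phase. The blind forecast of 27.0 kcal/mol for the barrier in free energy (low modes after Grimme, 1 atm) above the reactant at its lowest located minimum at M06-2X/def2-TZVP//B3LYP-D3(BJ)/def2-SVP in the gas phase turned out 4.1 kcal/mol too low. And the overall balance of the step? Here you get a -5.0 kcal/mol reaction energy between the separate, relaxed molecules of the two sides, in free energy (low modes after Grimme, 1 atm) at M06-2X/def2-TZVP//B3LYP-D3(BJ)/def2-SVP in the gas phase. What does the route between the two sides look like? The path has a single stage.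

Follow the hydrogen next. Its bond to carbon goes from H4-C4 at 1.10 Å at the reactant end of the path to H4-C4 at 1.30 Å at the transition state. The forecast of 1.40 Å for H4-C4 turned out 0.10 Å too long, which counts as a hit. On the nitrogen side, the optimised structures have H4-N7 at 1.03 Å at the product end of the path and H4-N7 at 1.41 Å at the transition state. The forecast of 1.30 Å for H4-N7 turned out 0.11 Å too short. The guess that H4-C4 would be the longer contact of the two did not hold. The bond between carbon and sulfur runs from C1-S8 at 1.83 Å at the reactant end of the path to C1-S8 at 2.44 Å at the transition state.

How far has each bond come? You need one more convention here: charges are IAO charges and bond orders are Wiberg bond orders in the IAO basis, at B3LYP-D3(BJ)/def2-SVP. The transition state carries an H4-N7 bond order of 0.37 at the transition state and an H4-C4 bond order of 0.51. Beside these stand a C1-S8 bond order of 0.40 and a C4-C1 bond order of 1.40. Now watch the charges. On sulfur you have a charge of 0.89 e on S8 at the reactant end of the path and a charge of 0.51 e on S8 at the transition state. On nitrogen the same two points give a charge of -0.99 e on N7 at the reactant end of the path and a charge of -0.82 e on N7 at the transition state.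

Put the bond orders on a common scale. H4-N7 stands at 43% of its change in bond order, and H4-C4 stands at 47% of its change in bond order. C1-S8 stands at 56% of its change in bond order. On average the three forming and breaking bonds stand at 49% of their change in bond order. What about the two bonds to the hydrogen? Along the path H4-C4 and H4-N7 change together, and at the transition state, H4-C4 and H4-N7 are about equally far along. For the whole step, the calculation assigns a synchronicity of 0.93 at the transition state. The blind forecast that the transition state would be central holds: this is a central transition state.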